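Which groups sit on the reacting atoms of `CC(=O)[N-:6][N+:9](C)=[CH2:7].COC[C:1]#[CH:8]>>COC[C:1]1=[CH:8][N:6](C(C)=O)[N:9](C)[CH2:7]1`? In `[CH2:7]=[N+:9](C)[N-:6]C(C)=O`, N6 carries an acetyl group and a formal negative charge, and the carbonyl carbon of that group stands directly on N6. Its neighbour N9 carries a methyl group and a formal positive charge. N9 is double-bonded to C7, a methylene end with two hydrogens. In `[CH:8]#[C:1]COC`, a triple bond joins C1 and C8: C1 carries a methoxymethyl group and C8 carries one hydrogen.

What does each partner bring to the new ring? One brings a chain of three atoms, N6, N9 and C7. The other brings two atoms, C1 and C8. Three atoms and two atoms make up the five-membered ring of `COC[C:1]1=[CH:8][N:6](C(C)=O)[N:9](C)[CH2:7]1`. Going round that ring, one meets C1, C8, N6, N9 and C7, and the two nitrogens stay bonded to each other.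

Which ends meet? The labels settle it. The methylene end C7 joins C1, the carbon with the methoxymethyl group, and N6 joins C8, the carbon with the hydrogen. So C7-C1 forms and N6-C8 forms, both in the same step.

What becomes of the multiple bonds and the formal charges? C7-N9 drops to a single bond. C1-C8 drops to a double bond, and that double bond stays in the ring. As drawn, N6 now has three single bonds, to the acetyl carbon, to N9 and to C8. N9 has three single bonds as well, to its methyl group, to N6 and to C7. Neither nitrogen bears a formal charge in the drawn product.

Where do the groups end up? The methoxymethyl group stays on C1, which lies between C7 and C8 in the ring. The acetyl group stays on N6, next to C8, and the methyl group stays on N9, next to C7. No atom leaves, and no hydrogen moves.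

Each number in a solvent rests on single points at the gas-phase geometries, in electronic energy at B3LYP-D3(BJ)/def2-SVP, and is set against the gas phase; the barrier is counted from the complex of the two partners; up to 0.5 kcal/mol counts as about the same. For this step the calculation finds a barrier of 12.8 kcal/mol in the gas phase.

With the conductor-like model, acetonitrile raises the barrier by 0.2 kcal/mol; toluene raises it by 0.1 kcal/mol: both count as about the same as in the gas phase. With SMD, acetonitrile lowers the barrier by 0.1 kcal/mol; toluene lowers it by 0.4 kcal/mol: both count as about the same as in the gas phase. The conductor-like model and SMD lie within 0.5 kcal/mol of each other in the barrier, for each solvent.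

By charge is meant the IAO charge. The labelled atoms are, as drawn, the methylene carbon C7, the nitrogens N6 and N9, and the alkyne carbons C1 and C8; at them C7-C1 and N6-C8 form, C7-N9 drops to a single bond and C1-C8 drops to a double bond. Signs aside, the labelled atoms bear 0.16 e less charge at the transition state than at the reactant end of the path. Take 100 steps computed alike whose labelled atoms bear over 0.10 e less charge, signs aside, at the transition state: acetonitrile in the conductor-like model lowers the barrier in 31 of them, leaves it about the same in 36 and raises it in 33; this step is among the 36 with about the same barrier; in SMD acetonitrile leaves this step's barrier about the same.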